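`C/[N+:3]([CH2-:5])=[CH:9]/C#N.N#C[C:4]#[CH:2]>>C[N:3]1[CH2:5][CH:2]=[C:4](C#N)[C@H:9]1C#N`

`C/[N+:3]([CH2-:5])=[CH:9]/C#N.CC[C:4]#[CH:2]>>CC[C:4]1=[CH:2][CH2:5][N:3](C)[C@H:9]1C#N`

The two reactions shown share their class: either one, taken from left to right as drawn, is a 1,3-dipolar cycloaddition of an azomethine ylide to an alkyne.

The cyano member and the ethyl member differ in one group: C4 of the alkyne carries a cyano group in the cyano member and an ethyl group in the ethyl member. The other alkyne carbon, C2, bears a hydrogen in each. The left-hand side of either reaction holds two separate molecules: that alkyne and one ylide. In the ylide, N3 carries a methyl group and a formal positive charge, C5 is a methylene end with a formal negative charge, and C9 holds a cyano group and a hydrogen. Each right-hand side is one neutral molecule, a five-membered ring with one nitrogen atom. Two bonds are new there, C9-C4 and C5-C2, and they close the ring. The triple bond C4-C2 of the left-hand side stands as a double bond in the ring, and the carbon-nitrogen double bond of the ylide stands as a single bond. No two atoms joined on the left-hand side are parted on the right-hand side. The changed group sits directly on an atom whose bonds change: on the left-hand side on C4 at the triple bond, on the right-hand side on C4 at the ring double bond, with the new bond C9-C4 on the same atom.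

Only the level changes; the reaction energies stay electronic and in the gas phase; a difference of 1.0 kcal/mol or less is too close to call; above that, the lower reaction energy is the more negative or less positive one; either member's reaction energy is a difference between the separate, relaxed molecules of the two sides: right-hand side less left-hand side; at neither level is a structure relaxed again: reactants and products stand as optimised at B3LYP-D3(BJ)/def2-SVP.

The cyano member's reaction energy at M06-2X/def2-TZVP amounts to -72.8 kcal/mol, the ethyl member's to -71.6 kcal/mol: a difference of 1.2 kcal/mol, and the cyano member lies lower.

The cyano member has a reaction energy of -78.1 kcal/mol at ωB97M-V/def2-TZVP, the ethyl member one of -76.7 kcal/mol, so that the cyano member lies 1.4 kcal/mol lower.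

On paper, the ethyl member's reaction forwards and the cyano member's backwards add up to an exchange, whose energy is the ethyl member's reaction energy less the cyano member's.

The step from M06-2X/def2-TZVP to ωB97M-V/def2-TZVP changes the reaction energy of the cyano member by -5.3 kcal/mol and that of the ethyl member by -5.1 kcal/mol; the difference between the two changes by 0.2 kcal/mol, from +1.2 kcal/mol to +1.4 kcal/mol.

Within the class (545 counted pairs from 374 reactions), the median sizes are 5.4 kcal/mol for the shift of a reaction energy and 0.3 kcal/mol for the change of a difference; in eight pairs out of ten the change stays at 0.9 kcal/mol or less; for the 467 pairs that can be ranked at M06-2X/def2-TZVP, the ranking at ωB97M-V/def2-TZVP is the same in 461, reversed in none and too close to call in 6; this pair was itself counted.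

In the case of one more pair from this class, no correction is applied: the difference at M06-2X/def2-TZVP is taken over at ωB97M-V/def2-TZVP, and eight times out of ten that misses by 0.9 kcal/mol or less; the ranking is kept in 461 of 467 ranked pairs; for a single reaction energy the median shift is 5.4 kcal/mol, two times the difference's 0.3 kcal/mol or more; whether either level is right in itself, these counts do not say.

Carried over unchanged, this pair's difference would be off by 0.2 kcal/mol, within the 0.9 kcal/mol allowed; and the cyano member keeps the lower reaction energy from M06-2X/def2-TZVP to ωB97M-V/def2-TZVP.

How often such an estimate holds was counted on some computed cases of the class; for further cases it may hold less often.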